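Start with the drawing: `CC[S:1][O:8][CH2:4][C:2]#[C:6]CC#N>>CC[S@@:1](=[O:8])[C:6](CC#N)=[C:2]=[CH2:4]`. What sits around the reacting atoms on the left? S1 carries an ethyl group and O8, and O8 is bonded to the methylene carbon C4. C4 is joined to the alkyne carbon C2, and the other alkyne carbon, C6, bears a methylene with a cyano group on it. Now read the right side. C6-S1 forms and C4-O8 breaks. C2-C4 and O8-S1 each rise to a double bond, while C6-C2 is drawn triple on the left and double on the right. The step drawn here, read from left to right, is a [2,3]-sigmatropic rearrangement of a propargylic sulfenate to an allenyl sulfoxide.

The saddle point and the minima on both sides were optimised at B3LYP-D3(BJ)/def2-SVP, and at that saddle point the reacting atoms form a ring of five atoms. So what is open? How high is the barrier, and how far does that number differ from level to level? For the energies, what follows is electronic energy at B3LYP-D3(BJ)/def2-SVP in the gas phase, with each barrier counted from the reactant at its lowest located minimum, wherever nothing else is named.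

What do you get at the geometry's own level? The calculation gives an 18.5 kcal/mol barrier above the reactant at its lowest located minimum, in electronic energy at B3LYP-D3(BJ)/def2-SVP in the gas phase. Beside it stands a reaction energy that comes to 1.0 kcal/mol between the reactant and the product, each at its lowest located minimum, in electronic energy at B3LYP-D3(BJ)/def2-SVP in the gas phase.

Now keep those geometries and take single points on them. What does the first of these levels give? You find a 22.8 kcal/mol barrier above the reactant at its lowest located minimum, in electronic energy at M06-2X/6-31G(d)//B3LYP-D3(BJ)/def2-SVP in the gas phase. With it comes a reaction energy that comes to 4.8 kcal/mol between the reactant and the product, each at its lowest located minimum, in electronic energy at M06-2X/6-31G(d)//B3LYP-D3(BJ)/def2-SVP in the gas phase. How large is the shift? Going from B3LYP-D3(BJ)/def2-SVP to M06-2X/6-31G(d)//B3LYP-D3(BJ)/def2-SVP, in electronic energy in the gas phase, raises the barrier, counted from the reactant at its lowest located minimum, by 4.3 kcal/mol.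

Next, change the basis set alone. What is the barrier now? On the same geometries you get a 22.1 kcal/mol barrier above the reactant at its lowest located minimum, in electronic energy at M06-2X/6-311+G(d,p)//B3LYP-D3(BJ)/def2-SVP in the gas phase. Alongside it you have a reaction energy that comes to 4.3 kcal/mol between the reactant and the product, each at its lowest located minimum, in electronic energy at M06-2X/6-311+G(d,p)//B3LYP-D3(BJ)/def2-SVP in the gas phase. And the shift this time? Going from B3LYP-D3(BJ)/def2-SVP to M06-2X/6-311+G(d,p)//B3LYP-D3(BJ)/def2-SVP, in electronic energy in the gas phase, raises the barrier, counted from the reactant at its lowest located minimum, by 3.6 kcal/mol. Outside that comparison, ωB97M-V/def2-TZVP, which benchmarks usually find more accurate, gives this step a barrier of 16.9 kcal/mol and a reaction energy of -6.0 kcal/mol on the same geometries. In electronic energy the step is therefore downhill, not uphill.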